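`C1CC1[N+:7](=[CH2:9])[O-:2].COC[N:8]=[CH2:5]`

Five reacting atoms, C9, N7, O2, C5 and N8, make up the ring at the saddle point of this step: `C1CC1[N+:7](=[CH2:9])[O-:2].COC[N:8]=[CH2:5]>>COC[N:8]1[CH2:9][N:7](C2CC2)[O:2][CH2:5]1`. The step drawn here, read from left to right, is a 1,3-dipolar cycloaddition of a nitrone to an imine. The nitrone `[CH2:9]=[N+:7]([O-:2])C1CC1` carries a cyclopropyl ring on N7, which bears the formal positive charge; N7 is doubly bonded to the methylene carbon C9 and singly bonded to O2, which bears the formal negative charge. The imine `[CH2:5]=[N:8]COC` has a double bond between N8 and the methylene carbon C5, and a methoxymethyl group stands on N8. Two bonds form between the molecules: C9-N8 joins the nitrone's methylene carbon to the imine nitrogen, and O2-C5 joins the nitrone oxygen to the imine's methylene carbon. C9-N7 drops to a single bond, and N8-C5 drops to a single bond. The product `COC[N:8]1[CH2:5][O:2][N:7](C2CC2)[CH2:9]1` holds a new ring and carries neither formal charge: N7 now bears the cyclopropyl ring, C9 and O2, and N8 bears the methoxymethyl group, C9 and C5. At the saddle point the arrangement is endo. Both barriers count from the separated molecules, at B3LYP-D3(BJ)/def2-SVP in the gas phase, with geometries and harmonic frequencies of that level; in this class two molecules meet at the saddle point. Zero-point energy is what a molecule's vibrations keep at absolute zero; a barrier takes in its change from starting point to saddle point. In electronic energy the barrier is 4.4 kcal/mol, with zero-point energy 6.4 kcal/mol: this step's correction comes to +2.0 kcal/mol. Among 64 steps of this class the correction runs from +1.6 kcal/mol to +2.2 kcal/mol in four cases of five, with +2.0 kcal/mol as its median; the step told here lies inside that range. For a further step of the class: its electronic barrier plus 2.0 kcal/mol, margin 0.4 kcal/mol: enough in at least four of five counted steps. Here: 4.4 kcal/mol plus 2.0 kcal/mol makes 6.4 kcal/mol, against 6.4 kcal/mol computed: 0.0 kcal/mol apart, inside the margin.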